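The step to read is `C[C@:7]1([CH:8]=O)[CH:9]=[CH:3][CH:5]=[C:1]1c1ccncc1>>C[C:7]1=[C:1](c2ccncc2)[CH:5]=[CH:3][C@@H:9]1[CH:8]=O`. The reactant holds a five-membered carbon ring. C7 carries a methyl group and the formyl carbon C8, and its ring neighbours are C9 and C1. C1 bears the pyridine ring, while C9, C3 and C5 each carry one hydrogen. On the product side, the formyl group stands on C9 and C7 keeps its methyl group. C8-C9 forms and C8-C7 breaks. C7-C1 rises to a double bond, and C3-C5 rises to a double bond as well. C9-C3 and C5-C1 each drop to a single bond.

The step drawn here, read from left to right, is a [1,5]-sigmatropic shift of an acyl group around a cyclopentadiene ring.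

How high is the barrier to this move, and what does that figure stand for? One saddle point can carry several correct numbers, so which kind of energy is meant, and from which starting point is it counted?

The count needs a convention: energies are given in electronic energy at ωB97M-V/def2-TZVP//B3LYP-D3(BJ)/def2-SVP in the gas phase, unless something else is named, and a barrier is counted from the reactant at its lowest located minimum. For the passage of the formyl carbon, the calculation finds a barrier in electronic energy above the reactant at its lowest located minimum at ωB97M-V/def2-TZVP//B3LYP-D3(BJ)/def2-SVP in the gas phase that comes to 15.3 kcal/mol.

What happens to this figure as the vibrations enter? With the zero-point term, the saddle point presents a barrier in electronic energy with zero-point energy above the reactant at its lowest located minimum at ωB97M-V/def2-TZVP//B3LYP-D3(BJ)/def2-SVP in the gas phase that comes to 14.3 kcal/mol.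

The enthalpy of activation is the heat taken up at constant pressure in going from the reactant to the transition state. For this step, the computed value is a barrier in enthalpy above the reactant at its lowest located minimum at ωB97M-V/def2-TZVP//B3LYP-D3(BJ)/def2-SVP in the gas phase that comes to 14.0 kcal/mol. Going from electronic energy to enthalpy at B3LYP-D3(BJ)/def2-SVP in the gas phase lowers the barrier, counted from the reactant at its lowest located minimum, by 1.3 kcal/mol.

Free energy is the next kind to place. The harmonic treatment yields a barrier in free energy (harmonic, 1 atm) above the reactant at its lowest located minimum at ωB97M-V/def2-TZVP//B3LYP-D3(BJ)/def2-SVP in the gas phase that comes to 14.6 kcal/mol. Going from electronic energy to free energy (harmonic, 1 atm) at B3LYP-D3(BJ)/def2-SVP in the gas phase moves the barrier, counted from the reactant at its lowest located minimum, by 0.7 kcal/mol, which counts as about the same.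

Does the treatment of the low modes alter this? The step shows a barrier in free energy (low modes after Grimme, 1 atm) above the reactant at its lowest located minimum at ωB97M-V/def2-TZVP//B3LYP-D3(BJ)/def2-SVP in the gas phase that comes to 14.6 kcal/mol.

And the standard state? The harmonic treatment now yields a barrier in free energy (harmonic, 1 M) above the reactant at its lowest located minimum at ωB97M-V/def2-TZVP//B3LYP-D3(BJ)/def2-SVP in the gas phase that comes to 14.6 kcal/mol. With the Grimme treatment, the step shows a barrier in free energy (low modes after Grimme, 1 M) above the reactant at its lowest located minimum at ωB97M-V/def2-TZVP//B3LYP-D3(BJ)/def2-SVP in the gas phase that comes to 14.6 kcal/mol.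

From where else can the count start? The minimum at the reactant end of the path is a starting point of its own, and the calculation places on it a barrier in electronic energy above the minimum at the reactant end of the path at ωB97M-V/def2-TZVP//B3LYP-D3(BJ)/def2-SVP in the gas phase that comes to 15.3 kcal/mol.

Where does the step lead? The path ends with a 1.4 kcal/mol reaction energy in electronic energy between the minima at the two ends of the path at B3LYP-D3(BJ)/def2-SVP in the gas phase. The step closes on a 0.5 kcal/mol reaction energy in electronic energy between the minima at the two ends of the path at ωB97M-V/def2-TZVP//B3LYP-D3(BJ)/def2-SVP in the gas phase.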